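Two bonds have to be made in `CCOC(=O)[C:3]#[N+:7][O-:6].C[C:9]#[C:8]Br>>CCOC(=O)[c:3]1[n:7][o:6][c:9](C)[c:8]1Br`: C3-C8 and O6-C9. Read the drawing atom by atom. C3 carries the ester group and is bonded to N7, and N7 is bonded to O6. On the other molecule, C8 carries the bromine and C9 carries the methyl group, and those two carbons are joined by a triple bond. On the right-hand side, C3, N7, O6, C9 and C8 make up a ring of five atoms, with the ester group, the bromine and the methyl group still on their own carbons. The step drawn here, read from left to right, is a 1,3-dipolar cycloaddition of a nitrile oxide to an alkyne. The reacting atoms at the saddle point form a ring of five atoms.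

The saddle point and the minima on both sides were optimised at B3LYP-D3(BJ)/def2-SVP in the gas phase. Those structures stay fixed for everything below, and each other level is a single point on them. A barrier for this step is always a barrier at some level, so I want three things before I plan around it. How high is it at the level that made the structures? What do the other levels give on those same structures? How far does each one stand from that starting figure?

Energies are given in electronic energy at B3LYP-D3(BJ)/def2-SVP in the gas phase and a barrier is counted from the separated molecules, unless something else is named. The starting figure is a barrier that comes to 12.2 kcal/mol above the separated molecules, in electronic energy at B3LYP-D3(BJ)/def2-SVP in the gas phase. The single points come next, one name at a time. The first of them is a barrier that comes to 18.8 kcal/mol above the separated molecules, in electronic energy at B3LYP/def2-SVP//B3LYP-D3(BJ)/def2-SVP in the gas phase. Its neighbour in the row is a barrier that comes to 15.9 kcal/mol above the separated molecules, in electronic energy at M06-2X/6-31G(d)//B3LYP-D3(BJ)/def2-SVP in the gas phase. With the other basis set comes a barrier that comes to 20.2 kcal/mol above the separated molecules, in electronic energy at M06-2X/def2-TZVP//B3LYP-D3(BJ)/def2-SVP in the gas phase. The last name in the row opens with a barrier that comes to 16.8 kcal/mol above the separated molecules, in electronic energy at ωB97X-D/def2-SVP//B3LYP-D3(BJ)/def2-SVP in the gas phase. Its other basis set brings a barrier that comes to 19.6 kcal/mol above the separated molecules, in electronic energy at ωB97X-D/def2-TZVP//B3LYP-D3(BJ)/def2-SVP in the gas phase.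

Now the reaction energies, in the same order. The starting figure here is a reaction energy that comes to -84.5 kcal/mol between the separate, relaxed molecules of the two sides, in electronic energy at B3LYP-D3(BJ)/def2-SVP in the gas phase. Next stands a reaction energy that comes to -77.5 kcal/mol between the separate, relaxed molecules of the two sides, in electronic energy at B3LYP/def2-SVP//B3LYP-D3(BJ)/def2-SVP in the gas phase. Then comes a reaction energy that comes to -93.5 kcal/mol between the separate, relaxed molecules of the two sides, in electronic energy at M06-2X/6-31G(d)//B3LYP-D3(BJ)/def2-SVP in the gas phase, and with the other basis set a reaction energy that comes to -84.5 kcal/mol between the separate, relaxed molecules of the two sides, in electronic energy at M06-2X/def2-TZVP//B3LYP-D3(BJ)/def2-SVP in the gas phase. The last pair is a reaction energy that comes to -90.0 kcal/mol between the separate, relaxed molecules of the two sides, in electronic energy at ωB97X-D/def2-SVP//B3LYP-D3(BJ)/def2-SVP in the gas phase and a reaction energy that comes to -84.8 kcal/mol between the separate, relaxed molecules of the two sides, in electronic energy at ωB97X-D/def2-TZVP//B3LYP-D3(BJ)/def2-SVP in the gas phase.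

That leaves the third question, the distance of each barrier from the starting figure, taken in the same order. Going from B3LYP-D3(BJ)/def2-SVP to B3LYP/def2-SVP//B3LYP-D3(BJ)/def2-SVP, in electronic energy in the gas phase, raises the barrier, counted from the separated molecules, by 6.6 kcal/mol. Next, going from B3LYP-D3(BJ)/def2-SVP to M06-2X/6-31G(d)//B3LYP-D3(BJ)/def2-SVP, in electronic energy in the gas phase, raises the barrier, counted from the separated molecules, by 3.7 kcal/mol. With the other basis set, going from B3LYP-D3(BJ)/def2-SVP to M06-2X/def2-TZVP//B3LYP-D3(BJ)/def2-SVP, in electronic energy in the gas phase, raises the barrier, counted from the separated molecules, by 8.0 kcal/mol. Then, going from B3LYP-D3(BJ)/def2-SVP to ωB97X-D/def2-SVP//B3LYP-D3(BJ)/def2-SVP, in electronic energy in the gas phase, raises the barrier, counted from the separated molecules, by 4.6 kcal/mol. And with the other basis set again, going from B3LYP-D3(BJ)/def2-SVP to ωB97X-D/def2-TZVP//B3LYP-D3(BJ)/def2-SVP, in electronic energy in the gas phase, raises the barrier, counted from the separated molecules, by 7.4 kcal/mol.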